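Two bonds have to be made in `CS(=O)(=O)[N:5]=[N+:4]=[N-:8].COC[C:7]#[CH:2]>>COC[c:7]1[n:8][n:4][n:5](S(C)(=O)=O)[cH:2]1`: N5-C2 and N8-C7. None has to be broken as drawn: N4 stays joined to N8, and C2 stays joined to C7. The two new bonds close a five-membered ring in the product.

The step drawn here, read from left to right, is a 1,3-dipolar cycloaddition of an azide to an alkyne.

The saddle point of this step and the minima on both sides were optimised at B3LYP-D3(BJ)/def2-SVP. Every other level below is a single point on those structures. Two questions stay open: how high is the barrier at each level, and what is the reaction energy there?

Start with the level at which the structures were optimised. Unless the sentence names something else, read every energy as electronic energy at B3LYP-D3(BJ)/def2-SVP in the gas phase and every barrier as measured from the separated molecules. The calculation gives a barrier that comes to 12.5 kcal/mol above the separated molecules, in electronic energy at B3LYP-D3(BJ)/def2-SVP in the gas phase. Across the whole step it reaches a reaction energy of -69.4 kcal/mol between the separate, relaxed molecules of the two sides, in electronic energy at B3LYP-D3(BJ)/def2-SVP in the gas phase.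

Which numbers stand at B3LYP/6-31G(d)? This single point has a barrier that comes to 16.9 kcal/mol above the separated molecules, in electronic energy at B3LYP/6-31G(d)//B3LYP-D3(BJ)/def2-SVP in the gas phase. For the whole step it places a reaction energy of -64.1 kcal/mol between the separate, relaxed molecules of the two sides, in electronic energy at B3LYP/6-31G(d)//B3LYP-D3(BJ)/def2-SVP in the gas phase. With B3LYP-D3(BJ)/def2-SVP as the reference, B3LYP/6-31G(d)//B3LYP-D3(BJ)/def2-SVP gives a barrier, counted from the separated molecules, that is 4.4 kcal/mol higher, in electronic energy in the gas phase.

The next level keeps that basis set. What does B3LYP-D3(BJ)/6-31G(d) make of the saddle point? On the same geometries the calculation yields a barrier that comes to 11.1 kcal/mol above the separated molecules, in electronic energy at B3LYP-D3(BJ)/6-31G(d)//B3LYP-D3(BJ)/def2-SVP in the gas phase. The two sides of the step stand at a reaction energy of -70.1 kcal/mol between the separate, relaxed molecules of the two sides, in electronic energy at B3LYP-D3(BJ)/6-31G(d)//B3LYP-D3(BJ)/def2-SVP in the gas phase. With B3LYP-D3(BJ)/def2-SVP as the reference, B3LYP-D3(BJ)/6-31G(d)//B3LYP-D3(BJ)/def2-SVP gives a barrier, counted from the separated molecules, that is 1.4 kcal/mol lower, in electronic energy in the gas phase.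

Another functional comes in with ωB97X-D/def2-SVP. What does it say of this step? The calculation arrives at a barrier that comes to 16.8 kcal/mol above the separated molecules, in electronic energy at ωB97X-D/def2-SVP//B3LYP-D3(BJ)/def2-SVP in the gas phase. Between the two sides it finds a reaction energy of -75.9 kcal/mol between the separate, relaxed molecules of the two sides, in electronic energy at ωB97X-D/def2-SVP//B3LYP-D3(BJ)/def2-SVP in the gas phase. With B3LYP-D3(BJ)/def2-SVP as the reference, ωB97X-D/def2-SVP//B3LYP-D3(BJ)/def2-SVP gives a barrier, counted from the separated molecules, that is 4.3 kcal/mol higher, in electronic energy in the gas phase.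

That functional now takes another basis set, at ωB97X-D/def2-TZVP. How do the two numbers read there? On those geometries the calculation returns a barrier that comes to 20.7 kcal/mol above the separated molecules, in electronic energy at ωB97X-D/def2-TZVP//B3LYP-D3(BJ)/def2-SVP in the gas phase. For the step as a whole it holds a reaction energy of -66.6 kcal/mol between the separate, relaxed molecules of the two sides, in electronic energy at ωB97X-D/def2-TZVP//B3LYP-D3(BJ)/def2-SVP in the gas phase. With B3LYP-D3(BJ)/def2-SVP as the reference, ωB97X-D/def2-TZVP//B3LYP-D3(BJ)/def2-SVP gives a barrier, counted from the separated molecules, that is 8.2 kcal/mol higher, in electronic energy in the gas phase.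

One level remains, M06-2X/def2-TZVP. Which barrier and which reaction energy belong to it? This last single point shows a barrier that comes to 21.1 kcal/mol above the separated molecules, in electronic energy at M06-2X/def2-TZVP//B3LYP-D3(BJ)/def2-SVP in the gas phase. Its figure for the whole step is a reaction energy of -63.9 kcal/mol between the separate, relaxed molecules of the two sides, in electronic energy at M06-2X/def2-TZVP//B3LYP-D3(BJ)/def2-SVP in the gas phase. With B3LYP-D3(BJ)/def2-SVP as the reference, M06-2X/def2-TZVP//B3LYP-D3(BJ)/def2-SVP gives a barrier, counted from the separated molecules, that is 8.6 kcal/mol higher, in electronic energy in the gas phase.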